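`O=[C:8]=[CH:7]F.C[Si](C)(C)OC[CH:3]=[O:2]`

Two bonds have to be made here: C7-C3 forms between the end carbon of one molecule and the formyl carbon of the other, and C8-O2 forms between the central carbon of that same molecule and the formyl oxygen. In the same step, C7-C8 drops to a single bond and C3-O2 drops to a single bond. One reactant is fluoroketene, `O=[C:8]=[CH:7]F`. Its central carbon C8 carries a double bond to an unlabelled oxygen and a double bond to C7, and C7 bears one fluorine and one hydrogen. The other reactant is an aldehyde, `C[Si](C)(C)OC[CH:3]=[O:2]`. Its formyl carbon C3 carries a double bond to O2, one hydrogen and a methylene group. The methylene carbon is bonded to an ether oxygen, and that oxygen is bonded to a trimethylsilyl group. The reacting carbon C3 thus has the silyl ether one carbon away, and the reacting carbon C7 has its fluorine directly attached.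

The product, `C[Si](C)(C)OC[C@H:3]1[C@H:7](F)[C:8](=O)[O:2]1`, is a lactone with a four-membered ring. The ring runs from C3 to C7, on to C8, on to O2 and back to C3. The former formyl oxygen O2 is now the ring oxygen of the lactone, and the unlabelled oxygen on C8 is its carbonyl oxygen, outside the ring. The fluorine stays on C7, which also keeps its hydrogen and now stands between C8 and C3. The atom C3 keeps its hydrogen and its methylene group, so the trimethylsilyl ether forms a side chain on the ring carbon bonded to O2. As drawn, C3 and C7 are both stereocentres in the product.

A card of this reaction's class is counted over 30 reactions that we have computed ourselves, each with a path that joins its two ends; each is, as drawn, a [2+2] cycloaddition of a ketene with a carbonyl compound to a beta-lactone; all of them pair a monosubstituted ketene with an aliphatic aldehyde, vary in the group on the ketene's end carbon and in the group on the methylene carbon beside the formyl group, and have a halogen and a group bound through O, N, S or Se as their varied groups. Energies are electronic energies at ωB97M-V/def2-TZVP//B3LYP-D3(BJ)/def2-SVP in the gas phase; a barrier counts from the separated molecules. From 10.9 kcal/mol to 19.7 kcal/mol run the middle eight tenths of the card's barriers; the median of all is 16.5 kcal/mol. Tried on its own members, each left out in turn, the median of the others misses the calculated barrier by 3.2 kcal/mol on the mean; 40% of these estimates lie within two kcal/mol. The card's estimate for this reaction, made without it, comes to 16.7 kcal/mol. Its calculated barrier is 9.6 kcal/mol. This barrier lies under the lower end of the span in which eight of ten of the card's barriers lie. The estimate missed by 7.1 kcal/mol, too high; that is larger than the card's mean error of 3.2 kcal/mol. At the saddle point, C7-C3: between 2.22 Å and 2.50 Å in eight of ten of the card's reactions, 2.35 Å by the card's estimate, 2.30 Å in the calculation; C8-O2: between 1.63 Å and 1.90 Å in eight of ten of the card's reactions, 1.78 Å by the card's estimate, 1.90 Å in the calculation. The saddle point is early, judged by how far the bond changes have come.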